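I start with what is drawn. Both reactants are three-membered rings of one nitrogen and two carbons. Here is the first, `N#C[C:5]1(C#N)[CH2:8][N:4]1c1ccc(-c2ccccc2F)cc1`, and here the second, `N#C[C:5]1(C#N)[CH2:8][N:4]1c1ccc(C(=O)C(F)(F)F)cc1`. C5 bears two cyano groups. C8 is a bare methylene. N4 bears a benzene ring. The step is fixed by the drawing: C5-C8 breaks, the ring opens, and N4-C8 gains double-bond character. The drawn product has a formal negative charge on C5 and a formal positive charge on N4, as in `C=[N+](c1ccc(-c2ccccc2F)cc1)[C-](C#N)C#N`.

What differs? One group, on the benzene ring, para to N4: 2-fluorophenyl in one member, trifluoroacetyl in the other. It sits on no reacting atom and next to none. It stands across the ring from N4.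

The forecaster reasoned that N4 would have to give its lone pair to the N4-C8 bond and take on positive character. It expected the trifluoroacetyl group to pull density out of N4 through the ring and hinder that. The 2-fluorophenyl group should have only a small net effect on N4. The forecaster expected the 2-fluorophenyl member to have the lower barrier. It guessed a size for the gap too.

Now I need energies: unless something else is named, an energy here is an electronic energy at ωB97M-V/def2-TZVP on geometries from B3LYP-D3(BJ)/def2-SVP in the gas phase, and a barrier is counted from the reactant at its lowest located minimum. The blind forecast that the 2-fluorophenyl member would have the lower barrier holds: the barrier in electronic energy above the reactant at its lowest located minimum at ωB97M-V/def2-TZVP//B3LYP-D3(BJ)/def2-SVP in the gas phase for the 2-fluorophenyl member, 32.4 kcal/mol, is lower than that for the trifluoroacetyl member, 33.5 kcal/mol. On the size of the gap, the blind forecast of 2.5 kcal/mol for the gap by which the 2-fluorophenyl member would lie below the other, both barriers taken in electronic energy above the reactant at its lowest located minimum at ωB97M-V/def2-TZVP//B3LYP-D3(BJ)/def2-SVP in the gas phase, came out 1.4 kcal/mol too large, which counts as a hit. I fix the result in one line: the barrier in electronic energy above the reactant at its lowest located minimum at ωB97M-V/def2-TZVP//B3LYP-D3(BJ)/def2-SVP in the gas phase of the 2-fluorophenyl member lies 1.1 kcal/mol below that of the trifluoroacetyl member.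

Next, the two transition states. I take the breaking bond and its two ends. How far has C5-C8 come in each member, and what charge sits on C5 and on C8? Bond orders are Wiberg bond orders in the IAO basis and charges are IAO charges, at B3LYP-D3(BJ)/def2-SVP. The two members are about the same in the share of its change in bond order that C5-C8 has made, the charge on C5 and the charge on C8, all at the transition state. I place each saddle point on its path: the transition state is central in both members.

Now I go to where the step ends, at the open form with its two formal charges. The reaction energy in electronic energy between the separate, relaxed molecules of the two sides at ωB97M-V/def2-TZVP//B3LYP-D3(BJ)/def2-SVP in the gas phase for the trifluoroacetyl member, 9.0 kcal/mol, is higher than that for the 2-fluorophenyl member, 6.4 kcal/mol.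

One check remains, on the barriers at the level of the geometries. The barrier in electronic energy above the reactant at its lowest located minimum at B3LYP-D3(BJ)/def2-SVP in the gas phase for the trifluoroacetyl member, 25.1 kcal/mol, and that for the 2-fluorophenyl member, 24.3 kcal/mol, are about the same.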